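`CO[C:9]1=[C:5](Cl)[CH2:8][S:2](=O)(=O)[CH2:1]1>>CO[C:9]([C:5](Cl)=[CH2:8])=[CH2:1].O=[S:2]=O`

`CO[C:9]1=[C:5]([Si](C)(C)C)[CH2:8][S:2](=O)(=O)[CH2:1]1>>CO[C:9]([C:5]([Si](C)(C)C)=[CH2:8])=[CH2:1].O=[S:2]=O`

The pair shown is made of two reactions of a single class: from left to right as drawn, a cheletropic loss of sulfur dioxide from a 3-sulfolene to a diene each time.

The single change between the two structures is the group on C5: the chloro member has a chlorine atom there, the trimethylsilyl member a trimethylsilyl group. The left-hand side of each reaction is one molecule, a five-membered ring. Its atoms run C1, S2, C8, C5, C9 and back to C1, with two oxygen atoms on S2, a methoxy group on C9 and the ring double bond between C5 and C9. The right-hand side is two molecules: sulfur dioxide, made up of S2 and its two oxygen atoms, and an open-chain diene with the carbon chain C8, C5, C9, C1. In both reactions two bonds break, C8-S2 and C1-S2. C8-C5 rises to a double bond, C9-C1 rises to a double bond, and C5-C9 drops to a single bond. The changed group sits on C5 on each side, so it is on an atom whose bonds change. In the ring it is next to C8, which loses its bond to S2, and two bonds away from C1. In the diene, C5 is an inner carbon, between C8 and C9.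

One definition serves both members: right-hand side less left-hand side, taken between the separate, relaxed molecules of the two sides; a difference of 1.0 kcal/mol or less is too close to call; above that, the lower reaction energy is the more negative or less positive one; the four numbers rest on the structures optimised at B3LYP-D3(BJ)/def2-SVP; neither the kind of energy nor the medium changes: each number is an electronic reaction energy in the gas phase.

Taken at B3LYP-D3(BJ)/def2-SVP, the reaction energy is 2.8 kcal/mol in the chloro member's case and 8.3 kcal/mol in the trimethylsilyl member's; the difference comes to 5.5 kcal/mol, and the lower value belongs to the chloro member.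

The chloro member's reaction energy at B3LYP-D3(BJ)/def2-TZVP amounts to 8.6 kcal/mol, the trimethylsilyl member's to 14.0 kcal/mol; the difference comes to 5.4 kcal/mol, and the lower value belongs to the chloro member.

The difference, the trimethylsilyl member's reaction energy less the chloro member's, is what a formal exchange would cost or give: the trimethylsilyl member's reaction forwards together with the chloro member's backwards.

Putting B3LYP-D3(BJ)/def2-TZVP in place of B3LYP-D3(BJ)/def2-SVP shifts the chloro member's reaction energy by +5.8 kcal/mol and the trimethylsilyl member's by +5.7 kcal/mol; the difference between the two changes by 0.1 kcal/mol, from +5.5 kcal/mol to +5.4 kcal/mol.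

In this class, where 397 pairs of 293 reactions are counted, signs aside, the median is 4.3 kcal/mol for a reaction energy's shift and 0.5 kcal/mol for a difference's change, and 1.1 kcal/mol bounds the change in eight pairs out of ten; a lower member can be named at B3LYP-D3(BJ)/def2-SVP in 300 pairs: at B3LYP-D3(BJ)/def2-TZVP the same member is lower in 274, the other in none, and the call is too close in 26; that count includes this pair.

For a pair of the class that was not counted, take the difference as it stands at B3LYP-D3(BJ)/def2-SVP and use that value at B3LYP-D3(BJ)/def2-TZVP: eight pairs out of ten stay within 1.1 kcal/mol; in 274 of the 300 ranked pairs the lower member stays the same; one reaction energy alone shifts by 4.3 kcal/mol in the median, at least double the 0.5 kcal/mol of a difference; whether either level is right in itself, these counts do not say.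

This pair's own difference changes by 0.1 kcal/mol between the two settings, within the rule's 1.1 kcal/mol; and the chloro member keeps the lower reaction energy from B3LYP-D3(BJ)/def2-SVP to B3LYP-D3(BJ)/def2-TZVP.

How often such an estimate holds was counted on some computed cases of the class; for further cases it may hold less often.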